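`[H]/N=[CH:3]/[NH:7]C(N)(N)OC`

H7-H3 forms. C3-H3 and N7-H7 break, in this reaction: `[H]/N=[CH:3]/[NH:7]C(N)(N)OC>>COC(N)(N)[N:7]=[C:3]=N.[H][H]`. In this step a hydrogen-hydrogen bond forms, a carbon-hydrogen bond breaks, a hydrogen-nitrogen bond breaks and a carbon-nitrogen single bond becomes a double bond; the steps of its class, steps that start from one molecule, taken from two public data sets and computed anew, all share this pattern of bonds between the same elements. In the steps of one class the same bonds change and the same ones share an atom; the members have at most 8 non-hydrogen atoms. Reading the reactant along its chain: a terminal imine nitrogen with its one hydrogen, a double bond from there to C3, then a single bond from C3 to N7. C3 bears H3 as its only hydrogen. N7 bears H7 and one further carbon. That further carbon has no hydrogen on it: two amino groups and a methoxy group fill its remaining places. Note that the two departing hydrogens stand on neighbouring atoms, joined by N7-C3. At the saddle point the reacting atoms C3, H3, H7 and N7 form a ring of four atoms. Two products come out. One is dihydrogen, built from H3 and H7 through the new H7-H3 bond. The other has neither H3 nor H7: N7-C3 rises to a double bond, C3 now bears two double bonds, one to N7 and one to the terminal nitrogen, and N7 bears C3 and the carbon with the amino and methoxy groups. Measured from the minimum at the reactant end of the path, the two barriers share one level, B3LYP-D3(BJ)/def2-SVP in the gas phase, which also gave geometries and harmonic frequencies; in this class one molecule passes through the saddle point. The zero-point energy is the vibrational energy left at absolute zero; the saddle point's share less the starting point's is added to the electronic barrier. With zero-point energy the barrier of this step reads 83.6 kcal/mol, in electronic energy 91.8 kcal/mol: they differ by the correction, -8.2 kcal/mol. The class is counted over 50 steps: their median correction is -6.8 kcal/mol, and four in five of them fall between -8.1 kcal/mol and -6.3 kcal/mol; the step told here lies under that range. For a further step of the class: its electronic barrier less 6.8 kcal/mol, margin 1.3 kcal/mol: enough in at least four of five counted steps. Here: 91.8 kcal/mol less 6.8 kcal/mol leaves 85.0 kcal/mol, against 83.6 kcal/mol computed: 1.4 kcal/mol apart, outside the margin.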